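The cyclobutyl member is `CC(C)(C1CCC1)[C:8]#[CH:1].Cl[B:4](Cl)[Cl:7]>>CC(C)(C1CCC1)/[C:8](=[CH:1]/[Cl:7])[B:4](Cl)Cl`, and the 4-nitrophenyl member is `CC(C)(c1ccc([N+](=O)[O-])cc1)[C:8]#[CH:1].Cl[B:4](Cl)[Cl:7]>>CC(C)(c1ccc([N+](=O)[O-])cc1)/[C:8](=[CH:1]/[Cl:7])[B:4](Cl)Cl`.

Taken from left to right as drawn, each of the two reactions is a haloboration of an alkyne, boron and the halogen adding to one side over four centres.

Single change between the two: the cyclobutyl member has a cyclobutyl ring where the 4-nitrophenyl member has a 4-nitrophenyl ring. Left-hand side of each: two separate molecules, a terminal alkyne and boron trichloride. C1 is the alkyne's end carbon and carries the hydrogen. C8 is its inner carbon, bonded to a quaternary carbon that holds two methyl groups and the varied ring. B4 holds three chlorines, and Cl7 is the labelled one. Right-hand side of each: one molecule, a chlorovinyl borane. C1 now carries Cl7, and C8 carries B4 with its two remaining chlorines.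

Bond changes, the same in both members: C8-B4 is new, C1-Cl7 is new, and B4-Cl7 is gone. C8-C1 is a triple bond on the left-hand side and a double bond on the right-hand side.

Now the place of the varied group, which is the same on both sides of each reaction. It sits further off, with the quaternary carbon between it and C8. In the cyclobutyl member, one carbon of the four-membered ring is bonded to that quaternary carbon. In the 4-nitrophenyl member, one carbon of the benzene ring is bonded to it, and the nitro group stands on the ring carbon opposite.

The reaction energies compared come from the single level B3LYP-D3(BJ)/def2-SVP, for the gas phase; neither kind of energy has structures of its own: structures and harmonic frequencies are those of B3LYP-D3(BJ)/def2-SVP; right-hand side less left-hand side, taken between the separate, relaxed molecules of the two sides: that is either member's reaction energy; two reaction energies within 1.0 kcal/mol of each other are too close to call; otherwise the more negative one is named as the lower; each free energy is that of ideal gases at 1 atm and 298.15 K; both reactions join two molecules into one; the entropy lost with the free motion of two molecules enters only the free energy, with a plus sign.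

Taken in electronic energy, the reaction energy is -17.0 kcal/mol in the cyclobutyl member's case and -19.4 kcal/mol in the 4-nitrophenyl member's: a difference of 2.4 kcal/mol, and the 4-nitrophenyl member lies lower.

In free energy the cyclobutyl member shows a reaction energy of -1.9 kcal/mol, the 4-nitrophenyl member one of -4.7 kcal/mol: the 4-nitrophenyl member is lower in reaction energy by 2.8 kcal/mol.

The 4-nitrophenyl member's reaction energy less the cyclobutyl member's equals the energy of an exchange on paper, in which the 4-nitrophenyl member's reaction runs forwards and the cyclobutyl member's backwards.

Between electronic energy and free energy the shifts in reaction energy are +15.1 kcal/mol for the cyclobutyl member, +14.7 kcal/mol for the 4-nitrophenyl member: the difference goes from -2.4 kcal/mol to -2.8 kcal/mol, a change of 0.4 kcal/mol.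

In this class, where 52 pairs of 61 reactions are counted, the median shift of a reaction energy is 14.0 kcal/mol in size, the median change of a difference 0.4 kcal/mol; eight in ten differences change by 0.8 kcal/mol or less; of 28 pairs with a lower member in electronic energy, that member is still the lower in free energy in 25, the other one in none, and the call is too close in 3; this pair is one of the pairs counted for the class.

If a further pair from the class is to be judged, the difference in electronic energy is kept as the estimate in free energy, with 0.8 kcal/mol either way covering eight cases out of ten; the lower member stays the lower in 25 of 28 pairs that can be ranked; a difference changes by 0.4 kcal/mol in the median, a reaction energy on its own shifts by 14.0 kcal/mol: at least twice as much; agreement between the two settings is counted; the accuracy of the harmonic treatment is a separate matter.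

This pair: a change of 0.4 kcal/mol in the difference, within the 0.8 kcal/mol that covers eight pairs in ten; the ranking is the same both times: the 4-nitrophenyl member lies lower in electronic energy and in free energy.

How often such an estimate holds was counted on some computed cases of the class; for further cases it may hold less often.

With the geometries unchanged, a better level, ωB97M-V/def2-TZVP, gives electronic reaction energies of -12.8 kcal/mol for the cyclobutyl member and -14.9 kcal/mol for the 4-nitrophenyl member. In free energy that makes +2.3 kcal/mol for the cyclobutyl member, which is uphill, not downhill.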